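Read `N#Cc1cccc([C:1]#[N+:8][O-:4])c1.C[C:9]#[CH:2]>>C[c:9]1[c:1](-c2cccc(C#N)c2)[n:8][o:4][cH:2]1` from the atoms that change. C1 carries a benzene ring, with a cyano group meta to C1 on that ring. C1 is joined to N8, which bears the positive charge, and N8 is joined to O4, which bears the negative charge. In the other partner, C9 carries a methyl group and C2 carries a hydrogen. The drawing pairs the ends: C1-C9 forms and O4-C2 forms, so C1, N8, O4, C2 and C9 close into a ring of five atoms.

The step drawn here, read from left to right, is a 1,3-dipolar cycloaddition of a nitrile oxide to an alkyne.

How high is the saddle point between these two ends? From which starting point is that height counted, and how does it respond to the level of theory and to the medium?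

To put a figure on the height, energies are given in electronic energy at ωB97M-V/def2-TZVP//B3LYP-D3(BJ)/def2-SVP in the gas phase, unless something else is named, and a barrier is counted from the separated molecules. The calculation finds a barrier above the separated molecules, in electronic energy at ωB97M-V/def2-TZVP//B3LYP-D3(BJ)/def2-SVP in the gas phase that comes to 16.7 kcal/mol.

Is there another place to start the count? The same saddle point has a barrier above the complex of the two partners, in electronic energy at ωB97M-V/def2-TZVP//B3LYP-D3(BJ)/def2-SVP in the gas phase that comes to 21.9 kcal/mol.

The geometries themselves come from a second level, and there the two zeros can be compared once more. Counted from the complex of the two partners the barrier in electronic energy at B3LYP-D3(BJ)/def2-SVP in the gas phase is 7.3 kcal/mol higher than counted from the separated molecules. One caution: in a basis of this size each partner borrows the other's basis functions once the two are close, which lowers the complex and the transition state by a few kcal/mol against the separated molecules (basis-set superposition).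

What happens to the count from the separated molecules when the structures stay fixed and only the level changes? One set of structures, the saddle point and the minima on both sides as optimised at B3LYP-D3(BJ)/def2-SVP, gives a barrier in electronic energy above the separated molecules in the gas phase of 12.9 kcal/mol at B3LYP-D3(BJ)/def2-SVP, 17.4 kcal/mol at B3LYP/6-31G(d), 16.3 kcal/mol at M06-2X/6-31G(d), 15.0 kcal/mol at PBE0-D3(BJ)/def2-TZVP and 16.7 kcal/mol at ωB97M-V/def2-TZVP. Each of three levels can then be set against the level of the geometry. From B3LYP-D3(BJ)/def2-SVP to B3LYP/6-31G(d)//B3LYP-D3(BJ)/def2-SVP the barrier, counted from the separated molecules, rises by 4.5 kcal/mol; both barriers are in electronic energy in the gas phase. In the next comparison, from B3LYP-D3(BJ)/def2-SVP to M06-2X/6-31G(d)//B3LYP-D3(BJ)/def2-SVP the barrier, counted from the separated molecules, rises by 3.4 kcal/mol; both barriers are in electronic energy in the gas phase. In the third, from B3LYP-D3(BJ)/def2-SVP to PBE0-D3(BJ)/def2-TZVP//B3LYP-D3(BJ)/def2-SVP the barrier, counted from the separated molecules, rises by 2.1 kcal/mol; both barriers are in electronic energy in the gas phase.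

What does a surrounding continuum do to that same count? Going from the gas phase to a conductor-like polarizable continuum model of acetonitrile at B3LYP-D3(BJ)/def2-SVP, in electronic energy, raises the barrier, counted from the separated molecules, by 1.8 kcal/mol. With the second model of that solvent, going from the gas phase to the SMD (solvation model based on density) continuum model of acetonitrile at B3LYP-D3(BJ)/def2-SVP, in electronic energy, raises the barrier, counted from the separated molecules, by 2.1 kcal/mol. For the remaining medium, going from the gas phase to the SMD (solvation model based on density) continuum model of toluene at B3LYP-D3(BJ)/def2-SVP, in electronic energy, raises the barrier, counted from the separated molecules, by 1.9 kcal/mol.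

Where does the step lead? The product is `C[c:9]1[cH:2][o:4][n:8][c:1]1-c1cccc(C#N)c1`, a ring in which C9 keeps the methyl group, C1 keeps the benzene ring with its cyano group, and C2 keeps its hydrogen.

The step has a -77.8 kcal/mol reaction energy between the minima at the two ends of the path, in electronic energy at ωB97M-V/def2-TZVP//B3LYP-D3(BJ)/def2-SVP in the gas phase.

The path has a -72.2 kcal/mol reaction energy between the minima at the two ends of the path, in electronic energy at B3LYP-D3(BJ)/def2-SVP in the gas phase.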